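Start with what the forecaster could see, and what it could not. It had the drawn structures, the list of bonds that change, the method and the question. It had no energy, no distance and no bond order from the calculation. You are now in the same position, so look at the reactant `O=[C:3](O)[O:2][CH2:7][O:6]O`. The carbonate carbon C3 carries a carbonyl oxygen, a hydroxyl group and the oxygen O2. O2 is joined to the methylene carbon C7, and C7 is joined to O6, the inner oxygen of a hydroperoxide group. The products are `[O:2]=[CH2:7]` and `O=[C:3](O)[O:6]O`.

Which bonds have to change? C3-O6 forms. C3-O2 breaks. C7-O6 breaks. C7-O2 rises to a double bond, and that pair of atoms departs as formaldehyde. The four reacting atoms C3, O2, C7 and O6 make up a ring of four atoms at the transition state.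

How did the forecaster reason from there? The forecaster pictured an acyl group shifting within the molecule from one oxygen to the other, with fragmentation in the same step. It reasoned that so tight a cyclic arrangement should cost a great deal of energy. The forecaster thought that O6 would have to approach C3 while O2 was still leaving. It reasoned that C7-O6 would have to cleave while C7-O2 was only starting to gain double-bond character. Two features, in the forecaster's view, should ease the climb. The forecaster argued that the carbonyl group on C3 would let that carbon accept the incoming oxygen before C3-O2 was gone. It thought that the peroxide oxygen would be a good nucleophile. From this the forecaster inferred a barrier typical of a four-centre acyl shift. It expected both breaking bonds to be stretched beyond their normal values, C3-O2 by more than C7-O6. The forecaster judged that the changes would stand about midway on each coordinate, so that the transition state should be central.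

Now turn to the calculation, and take the geometry before the energy. What happens to the bond from the carbonate carbon to O2? The optimised reactant has a C3-O2 distance of 1.34 Å at the reactant end of the path, and the saddle point has a C3-O2 distance of 1.98 Å at the transition state. For this bond, the forecast of 1.95 Å for C3-O2 came out 0.03 Å too short, which counts as a hit.

And the bond from the methylene carbon to the peroxide oxygen? The path starts with a C7-O6 distance of 1.37 Å at the reactant end of the path and reaches a C7-O6 distance of 1.72 Å at the transition state. The forecast of 1.85 Å for C7-O6 came out 0.13 Å too long, which counts as a hit.

The new bond completes the ring. At the saddle point the calculation finds a C3-O6 distance of 1.69 Å, and the path ends with a C3-O6 distance of 1.37 Å at the product end of the path.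

How high is the climb? A word on conventions comes before the number: energies are given in electronic energy at ωB97M-V/def2-TZVP//B3LYP-D3(BJ)/def2-SVP in the gas phase, unless something else is named, and a barrier is counted from the minimum at the reactant end of the path. The four-atom ring is reached with a barrier in electronic energy above the minimum at the reactant end of the path at ωB97M-V/def2-TZVP//B3LYP-D3(BJ)/def2-SVP in the gas phase that comes to 57.3 kcal/mol. On the height, the blind forecast of 42.0 kcal/mol for the barrier in electronic energy above the minimum at the reactant end of the path at ωB97M-V/def2-TZVP//B3LYP-D3(BJ)/def2-SVP in the gas phase came out 15.3 kcal/mol too low. The products then lie at a reaction energy in electronic energy between the minima at the two ends of the path at ωB97M-V/def2-TZVP//B3LYP-D3(BJ)/def2-SVP in the gas phase that comes to 10.6 kcal/mol.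

How far have the bonds come at the top? You need one more convention here: by bond order is meant the Wiberg bond order in the IAO basis, by charge the IAO charge, at B3LYP-D3(BJ)/def2-SVP. Bond by bond, C3-O6 stands at 54% of its change in bond order at the transition state, C3-O2 stands at 74% of its change in bond order, and C7-O6 stands at 50% of its change in bond order. The carbon-oxygen pair that becomes formaldehyde shows a C7-O2 bond order of 1.37. On average the three forming and breaking bonds stand at 59% of their change in bond order. Where does that place the saddle point along the path? Here the blind forecast that the transition state would be central holds: this is a central transition state.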